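Start with the groups. One molecule carries a benzene ring on the end of its azide chain, and the other carries two methyl groups on one end of its carbon-carbon double bond. As drawn, with labels on the reacting atoms, the step is `Fc1cccc([N:9]=[N+:3]=[N-:5])c1.C[C:2](C)=[CH2:4]>>C[C:2]1(C)[N:9](c2cccc(F)c2)[N:3]=[N:5][CH2:4]1`. The step drawn here, read from left to right, is a 1,3-dipolar cycloaddition of an azide to an alkene.

The azide, `[N-:5]=[N+:3]=[N:9]c1cccc(F)c1`, has a chain of three nitrogens. N9 is the inner end: it is bonded to the benzene ring and, by a double bond, to N3. N3 is the middle atom and carries the formal plus charge. N5 is the outer end, bonded to N3 alone, and carries the formal minus charge. The benzene ring has one substituent besides the azide, a fluorine, meta to the carbon that holds N9. The alkene, `[CH2:4]=[C:2](C)C`, is isobutene. C2 bears the two methyl groups, and C4 is the methylene end, with two hydrogens.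

The pairing of the ends can be read from the product. N9, the nitrogen with the aryl group, meets C2, the carbon with the two methyl groups. N5 meets C4. Two bonds form: N9-C2 and N5-C4. In the same step C2-C4 drops to a single bond, and N9-N3 drops to a single bond. Between N3 and N5 the drawing has a double bond on both sides of the arrow. At the saddle point the reacting atoms form a ring of five atoms. The product, `C[C:2]1(C)[CH2:4][N:5]=[N:3][N:9]1c1cccc(F)c1`, holds a new ring of five atoms, three nitrogens and two carbons, and has no formal charges. N9 now bears three single bonds, to the benzene ring, to N3 and to C2, and C2 is a quaternary carbon.

B3LYP-D3(BJ)/def2-SVP, gas phase, for energies, geometries and harmonic frequencies alike; in this class two molecules meet at the saddle point, and both barriers count from the separated molecules. The energy that vibrations keep at absolute zero, the zero-point energy, differs between starting point and saddle point: that difference is added. In electronic energy 13.1 kcal/mol, with zero-point energy 14.1 kcal/mol: this reaction's correction comes to +1.0 kcal/mol. Over 470 counted reactions of the class: a median of +1.1 kcal/mol, +0.9 kcal/mol to +1.4 kcal/mol for four in five. Among these reactions a correction of +1.1 kcal/mol brought the electronic barrier to the one with zero-point energy, within a margin of 0.3 kcal/mol, in at least four cases in five. Here: 13.1 kcal/mol plus 1.1 kcal/mol makes 14.2 kcal/mol, against 14.1 kcal/mol computed: 0.1 kcal/mol apart, inside the margin.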